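The forecaster saw the two structures, the bonds that change, the level of theory, the medium and the question asked, and it saw no number from the calculation. The reaction as drawn is `C1C[N+:3]([O-:8])=[CH:6]C1.COC(=O)C[C:9]#[C:4]C>>COC(=O)C[C:9]1=[C:4](C)[C@@H:6]2CCC[N:3]2[O:8]1`. The step drawn here, read from left to right, is a 1,3-dipolar cycloaddition of a nitrone to an alkyne. Partner A is `[O-:8][N+:3]1=[CH:6]CCC1`, which bears N3, C6 and O8, and partner B is `C[C:4]#[C:9]CC(=O)OC`, which bears C4 and C9.

The drawing already says a good deal. In partner A, N3 carries a formal positive charge and O8 a formal negative one, and N3 is double-bonded to C6 inside a five-membered ring. In partner B, C4 and C9 are joined by a triple bond; C4 bears a methyl group, and C9 bears a methylene group attached to the ester group. The new bonds are C6-C4 and O8-C9. A second five-membered ring closes through N3, O8, C9, C4 and C6, and it shares C6-N3 with the first ring. C6-N3 drops to a single bond, and C4-C9 is drawn as a double bond in the product. The drawing gives no length, no energy and no charge.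

From there the forecaster had only reasoning to go on. The forecaster judged both partners to be unactivated. It reasoned that neither the methyl group on C4 nor the ester-bearing methylene group on C9 would conjugate with the triple bond. The forecaster thought that an alkyne would react less readily than a strained or electron-poor alkene. The methyl group on C4 was thought to add resistance at the site of the new carbon-carbon bond. The forecaster concluded that the barrier would lie in the upper part of the usual range for additions of this type. It expected both forming bonds to be long at the transition state. It expected the methyl group to make C6-C4 the longer of the two. It expected O8-C9, at the carbon with the ester-bearing arm, to be the shorter. The forecaster reasoned that the step would be strongly exothermic. It concluded that with both bonds still long the transition state would be central.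

The calculation starts with the form of the path. The path has a single stage. Its saddle point has a single imaginary frequency of 417i cm-1, and both new bonds take part in that motion. Of the stretching of the two forming bonds in the imaginary mode, C6-C4 makes up 57%.

The geometry of this saddle point comes next, beginning at the carbon end, where the optimised structure has C6-C4 at 2.18 Å at the transition state. The forecast of 2.25 Å for C6-C4 is 0.07 Å longer than the calculated value and counts as a hit. The oxygen end of the new ring shows O8-C9 at 2.08 Å; the forecast of 2.10 Å for O8-C9 is 0.02 Å longer than the calculated value and counts as a hit. Once the ring has closed, the same two bonds stand as C6-C4 at 1.51 Å at the product end of the path and O8-C9 at 1.36 Å.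

How far have the bonds come at the saddle point? By bond order is meant the Wiberg bond order in the IAO basis, by charge the IAO charge, at B3LYP-D3(BJ)/def2-SVP. For the new bonds, the bond order of C6-C4 at the transition state, 0.35, and that of O8-C9, 0.32, are about the same. The three bonds of the old framework show a bond order of 1.35 for C6-N3 at the transition state, a bond order of 2.41 for C4-C9 and a bond order of 1.22 for O8-N3. In terms of progress, C6-C4 has made 35% of its change in bond order, and O8-C9 has made 30% of its change in bond order. On average the two forming bonds stand at 33% of their change in bond order. Comparing the two new bonds, at the transition state, C6-C4 and O8-C9 are about equally far along. The blind forecast that the transition state would be central does not hold: the transition state is early.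

The electronic side of the encounter can be read from the frontier orbitals. Partner A offers the HOMO of partner A at -5.8 eV at B3LYP-D3(BJ)/def2-SVP and the LUMO of partner A at -0.4 eV at B3LYP-D3(BJ)/def2-SVP. Partner B offers the HOMO of partner B at -6.9 eV at B3LYP-D3(BJ)/def2-SVP and the LUMO of partner B at 0.2 eV at B3LYP-D3(BJ)/def2-SVP. Across the pair, the gap from the HOMO of partner A to the LUMO of partner B at B3LYP-D3(BJ)/def2-SVP, 6.0 eV, is smaller than the gap from the HOMO of partner B to the LUMO of partner A at B3LYP-D3(BJ)/def2-SVP, 6.5 eV. At the saddle point, partner A has given up 0.03 e of charge at the transition state, and partner B has taken up 0.03 e of charge at the transition state.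

What remains is the cost of reaching this structure. Unless the sentence names something else, read every energy as enthalpy at M06-2X/def2-TZVP on geometries from B3LYP-D3(BJ)/def2-SVP in the gas phase and every barrier as measured from the complex of the two partners. Reshaping the two molecules is the price of the approach: the electronic distortion energy of partner B at B3LYP-D3(BJ)/def2-SVP in the gas phase, 13.2 kcal/mol, is smaller than that of partner A, 15.0 kcal/mol. Against this stands an electronic interaction energy of -21.7 kcal/mol between the two distorted partners at the transition state at B3LYP-D3(BJ)/def2-SVP in the gas phase. The step as a whole carries a -34.9 kcal/mol reaction energy in enthalpy between the minima at the two ends of the path at M06-2X/def2-TZVP//B3LYP-D3(BJ)/def2-SVP in the gas phase. On the electronic profile the calculation has a barrier of 6.6 kcal/mol in electronic energy above the separated molecules at B3LYP-D3(BJ)/def2-SVP in the gas phase. The enthalpy profile has a barrier of 24.6 kcal/mol in enthalpy above the complex of the two partners at M06-2X/def2-TZVP//B3LYP-D3(BJ)/def2-SVP in the gas phase. The blind forecast of 17.5 kcal/mol for the barrier in enthalpy above the complex of the two partners at M06-2X/def2-TZVP//B3LYP-D3(BJ)/def2-SVP in the gas phase lies 7.1 kcal/mol under the calculated value.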